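`[Pd+:1]<-1([CH2:3][CH2:4]c2c(cc(cc2)OCc2sc3n(c(=O)cc(n3)C)n2)C)<-[P:5](CCC[P:6]1(C)C)(C)C`

Next to the palladium sit two phosphorus atoms, P5 and P6, each carrying two methyl groups and joined by a chain of three carbons, along with one carbon, C3, a methylene group. Its neighbour C4 holds H4 and an aryl ring. That ring bears a methyl group beside C4 and, opposite C4, an ether oxygen that leads through a methylene group to a fused pair of rings containing sulfur, three nitrogens, a carbonyl and a further methyl group. Here is the step: `[Pd+:1]<-1([CH2:3][CH2:4]c2c(cc(cc2)OCc2sc3n(c(=O)cc(n3)C)n2)C)<-[P:5](CCC[P:6]1(C)C)(C)C>>[PdH+:1]<-1<-2(<-[CH:4](=[CH2:3]1)c1ccc(cc1C)OCc1sc3n(n1)c(=O)cc(C)n3)<-[P:6](CCC[P:5]2(C)C)(C)C`. What happens here is the loss of a beta hydrogen from a cationic palladium alkyl to the metal. By the drawing, Pd1-H4 forms, and C4-H4 breaks; C4 joins Pd1 as part of the bound alkene. The origin of structures and energies is the neural network potential OrbMol v2. In the starting complex Pd1 holds bis(dimethylphosphino)propane. The aryl ring, its ether and the fused rings keep the same connections at both ends, and the action stays at the metal.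

The drawing leaves a few questions open. Does anything besides C3 and the phosphorus atoms touch the metal before the step begins? At the start H4 and C4 are held by Pd1 in an agostic contact, which the drawing omits. Which atoms face each other across the metal? At the start C3 stands across Pd1 from P6, at the end the former H4 from P5, and no rearranged form was calculated. What charge does the whole carry, and is a partner ion present? The complex holds one positive charge, with no counterion.

Now the shape at the three points, beginning with the moving hydrogen. C4-H4 is 1.16 Å in the starting form and 1.72 Å at the top of the barrier. At the top of the barrier Pd1-H4 is 1.60 Å, in the final form 1.57 Å. Next come the two carbons that become the alkene. In the starting form Pd1-C4 is 2.39 Å, at the top of the barrier 2.31 Å. Pd1-C3 is 2.02 Å in the starting form, 2.15 Å at the top of the barrier and 2.28 Å in the final form. Between those carbons, the link tells its own story. C3-C4 is 1.51 Å in the starting form, 1.41 Å at the top of the barrier and 1.37 Å in the final form. The phosphorus atoms answer each other across the step. Pd1-P5 runs from 2.24 Å in the starting form to 2.32 Å at the top of the barrier and to 2.36 Å in the final form. Pd1-P6 is 2.35 Å in the starting form, 2.28 Å at the top of the barrier and 2.24 Å in the final form. One angle at the metal completes the picture. The angle C3-Pd1-P5 is 89° in the starting form, 90° at the top of the barrier and 84° in the final form.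

OrbMol v2 imitates ωB97M-V/def2-TZVPD, and a small network trained at that level on similar steps corrected its electronic energies. With the geometry walked through, the energies follow along the same three points. Barriers start from the starting form, as gas-phase electronic energy. The moving hydrogen must make a climb of 6.8 kcal/mol to the saddle point. A single starting conformer stands behind the barrier. The step ends 5.0 kcal/mol above its start. Two cautions belong in your notes before you use these figures. One barrier of the step, forward or back, is near the error of the method. Electronic energies hold no zero-point energy, and a hydrogen moves in this step.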